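`N#CC/[CH:6]=[CH:3]/[CH2:8][B:5](Cl)Cl>>N#CC[C@H:6]([CH:3]=[CH2:8])[B:5](Cl)Cl`

`Fc1ccc(/[CH:6]=[CH:3]/[CH2:8][B:5](Cl)Cl)cc1>>Fc1ccc([C@@H:6]([CH:3]=[CH2:8])[B:5](Cl)Cl)cc1`

The two reactions drawn here belong to one class: read from left to right, each is a 1,3-borotropic shift of an allylboron compound.

Same in both: boron B5, with its two chlorines, sits on the methylene carbon C8; C8 is joined to C3, and C3 is double-bonded to C6. The chlorines stay on boron throughout. B5-C6 forms and B5-C8 breaks, so boron ends up at the other end of the three-carbon unit. C3-C6 drops to a single bond and C8-C3 rises to a double bond. C3 keeps its one hydrogen on both sides of the arrow.

The one thing changed between members is the group on C6. In the cyanomethyl member, C6 carries a methylene bearing a cyano group. In the 4-fluorophenyl member, C6 carries a benzene ring with fluorine para to the point of attachment. In both, the group sits directly on C6, an atom that gains a bond to boron.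

Each product ends in a terminal alkene, C3 double-bonded to C8. C6 is now a saturated carbon holding hydrogen, the varied group, C3 and boron: a stereocentre, drawn as one enantiomer.

The two barriers have the same kind of zero: the reactant at its lowest located minimum; gaps of 1.0 kcal/mol or less are left uncalled; one set of geometries, from the gas phase, serves both media; the barriers are given in electronic energy, all of them at B3LYP-D3(BJ)/def2-SVP.

The cyanomethyl member comes to a barrier of 24.7 kcal/mol in the gas phase, the 4-fluorophenyl member to one of 26.1 kcal/mol: the two lie 1.4 kcal/mol apart, and the cyanomethyl member has the lower barrier.

In a conductor-like polarizable continuum model of acetonitrile the calculation gives 22.1 kcal/mol for the cyanomethyl member and 23.3 kcal/mol for the 4-fluorophenyl member: the cyanomethyl member has the lower barrier, by 1.2 kcal/mol.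

Set against the gas phase, the conductor-like model of acetonitrile moves the cyanomethyl member's barrier by -2.6 kcal/mol and the 4-fluorophenyl member's by -2.8 kcal/mol; the gap, the 4-fluorophenyl member's barrier less the cyanomethyl member's, goes from +1.4 kcal/mol to +1.2 kcal/mol: a move of 0.2 kcal/mol.

Across 130 counted pairs of 95 reactions in this class, the median size of a barrier's move is 2.6 kcal/mol, that of a gap's move 0.3 kcal/mol; 0.5 kcal/mol or less is the move of eight gaps in ten; the order that is called in the gas phase, in 88 pairs, stands in the conductor-like model of acetonitrile in 82, is turned round in none and is too close to call in 6; the count takes in this pair too.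

When a further pair of the class is taken up, what the gap is in the gas phase serves as the estimate in the conductor-like model of acetonitrile, and eight of ten stay within 0.5 kcal/mol of that; a single barrier is another matter: its median move, 2.6 kcal/mol, is at least twice the gap's, 0.3 kcal/mol; none of these numbers says how accurate the continuum model is.

Worked on this pair: a move of 0.2 kcal/mol, within the allowance of 0.5 kcal/mol; the pair's order holds: the cyanomethyl member has the lower barrier in the gas phase and in the conductor-like model of acetonitrile.

How often such an estimate holds was counted on some computed cases of the class; for further cases it may hold less often.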